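At the transition state of the step below, which of the new bonds is the longer one?

`S(=O)(c1ccc(cc1)N(C[C:5]#[CH:7])Cc1ccc2nc(C)nc(c2c1)O)(=O)C(F)(F)F.C([N:4]=[N+:6]=[N-:9])c1ccc(F)cc1>>C(N(C[c:5]1[n:4]([n:6][n:9][cH:7]1)Cc1ccc(F)cc1)c1ccc(cc1)S(=O)(=O)C(F)(F)F)c1ccc2nc(C)nc(O)c2c1`

Read left to right, the step is a cycloaddition of an azide to a terminal alkyne that gives the 1,5-triazole.

Start with the drawing. In the substrate, C7 is the alkyne carbon that bears the hydrogen, and C5 is the alkyne carbon joined to a methylene. That methylene sits on a tertiary amine nitrogen. The nitrogen also bears a benzene ring with a para trifluoromethylsulfonyl group, and a second methylene that runs to a fused ring system carrying a methyl and a hydroxyl group. In the fluorobenzyl azide, N4 bears the benzylic carbon, N6 is the middle nitrogen and N9 is the terminal one.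

Two bonds form: C7-N9 and C5-N4. In the product, C5 keeps its methylene, N4 keeps the fluorobenzyl group, and the two are bonded to each other. Nothing leaves either partner, and a new five-membered ring stands in the product.

That raises several questions. With a hydrogen on C7 and a methylene on C5, how do the two new contacts compare? How much of the carbon-carbon triple bond and of the azide's nitrogen-nitrogen bonds is left at the transition state? Which partner gives electrons?

How high is the climb, and what does the whole step release?

Structures and energies stem from a neural network potential named OrbMol v2. The potential stands in for ωB97M-V with def2-TZVPD. Geometries and energies both carry a correction from a small network trained on like steps at the potential's target DFT level.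

Take the new contacts. C5-N4 at the saddle point, 2.19 Å, is longer than C7-N9, 2.07 Å. Set beside these stand C7-N9 at 1.36 Å at the product end of the path and C5-N4 at 1.35 Å at the path's product end.

Now the bonds themselves. For what comes next, charges and Wiberg bond orders stem from GFN2-xTB. The two forming bonds carry a bond order of 0.31 for C7-N9 in the transition structure and a bond order of 0.23 for C5-N4. The neighbouring bonds in the ring being built have a bond order of 2.57 for C7-C5, a bond order of 1.47 for N4-N6 and a bond order of 2.05 for N6-N9.

On the electrons, the substrate has given up electron density at the transition state, and the fluorobenzyl azide has taken up electron density at the saddle point.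

For the energies, gas-phase electronic energy is meant, counted from the complex of the two partners.

The calculation returns an activation barrier of 24.2 kcal/mol. The start is one located arrangement of the partners, in one conformer, which need not be the lowest.

For the whole step there is an energy change of -67.7 kcal/mol between the two end minima.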